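As drawn, `C/[C:3](C1OCCO1)=[S+:2]\[O-:9].C[C:4]#[C:5]Br>>C[C@:3]1(C2OCCO2)[S:2][O:9][C:5](Br)=[C:4]1C` places a methyl group and a dioxolane ring on C3 of the sulfine, a methyl group on C4 of the alkyne and a bromine atom on C5.

The step drawn here, read from left to right, is a 1,3-dipolar cycloaddition of a sulfine (a thiocarbonyl oxide) to an alkyne.

In the sulfine `C/[C:3](=[S+:2]\[O-:9])C1OCCO1`, C3 is doubly bonded to S2, and S2 is singly bonded to O9. S2 bears the formal positive charge and O9 the formal negative charge. C3 carries no hydrogen. The dioxolane ring has five atoms and is joined to C3 through the ring carbon that stands between its two oxygens. That ring carbon bears one hydrogen, and none of the ring's bonds changes in this step.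

In the alkyne `C[C:4]#[C:5]Br`, C4 and C5 are joined by a triple bond, and neither carbon bears hydrogen.

Two bonds form. C3-C4 joins the sulfine carbon to the methyl-bearing alkyne carbon, and O9-C5 joins the sulfine oxygen to the bromine-bearing alkyne carbon. C3-S2 drops to a single bond. C4-C5, a triple bond in the alkyne, is a double bond in the product. S2-O9 is drawn as a single bond on both sides of the reaction.

The product `C[C:4]1=[C:5](Br)[O:9][S:2][C@:3]1(C)C1OCCO1` holds a new ring of five atoms: C3, C4, C5, O9 and S2. C3 now bears four unlike substituents and is drawn as a stereocentre. C4 and C5 keep their methyl group and bromine atom, and C5 now also bears O9. S2 and O9 carry no formal charge.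

Barriers from the separated molecules, in electronic energy, in the gas phase, on geometries optimised at B3LYP-D3(BJ)/def2-SVP. At B3LYP/def2-SVP this step's barrier is 26.6 kcal/mol, at B3LYP-D3(BJ)/def2-SVP 16.5 kcal/mol: a move by -10.1 kcal/mol. Eight of ten of the 511 steps of its class computed alike show a move between -10.6 kcal/mol and -6.8 kcal/mol, with a median of -8.9 kcal/mol: this step lies inside that span. For a next step of this class computed alike: add the class's median to the barrier at B3LYP/def2-SVP and allow for 2.1 kcal/mol: so near the sum came to the barrier at B3LYP-D3(BJ)/def2-SVP in eight of ten or more of these steps. This step's own sum, 17.7 kcal/mol, misses its barrier at B3LYP-D3(BJ)/def2-SVP by 1.2 kcal/mol: within the allowance. A basis as small as def2-SVP describes oxidised sulfur poorly. With the geometries unchanged, a better level, ωB97M-V/def2-TZVP, gives this step a barrier of 26.8 kcal/mol.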